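The bonds to be made and broken carry their atom labels in `O=[c:7]1[o:3][n:5][c:6]([CH2:9]CCc2ccccc2)[o:8]1>>O=[C:7]=[O:3].c1ccc(CC[CH2:9][N:5]=[C:6]=[O:8])cc1`. As drawn, from left to right, this step is a loss of carbon dioxide from a dioxazolone to an isocyanate (the Lossen type). One bond forms, C9-N5, and three bonds break: C9-C6, N5-O3 and C7-O8. Two further bonds, C6-O8 and O3-C7, each rise to a double bond.

The reactant holds a five-membered ring with one side chain. The ring atoms, in order, are C7, O3, N5, C6 and O8, and O8 is bonded back to C7. C7 is a carbonyl carbon: it bears an oxygen outside the ring through a double bond and has single bonds to the two ring oxygens, O3 and O8. N5 has a single bond to O3 and a double bond to C6, and it bears no hydrogen. C6 has three neighbours: N5, O8 and C9. C9 is a methylene carbon outside the ring, and it carries the whole side chain: two further methylene carbons link it to an unsubstituted phenyl ring. No atom of the drawn reactant carries a formal charge, and no ring atom bears a hydrogen.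

The step gives two molecules, and the ring of the reactant exists in neither of them. In carbon dioxide, `O=[C:7]=[O:3]`, C7 bears two oxygens, O3 and the former carbonyl oxygen, each through a double bond. In the isocyanate, `[O:8]=[C:6]=[N:5][CH2:9]CCc1ccccc1`, N5 bears C9 where it bore O3, and C6 has two neighbours, N5 and O8, each joined to it by a double bond. The side chain stays whole and now stands on nitrogen.

B3LYP-D3(BJ)/def2-SVP for energies, geometries and harmonic frequencies alike, an ideal gas at 298.15 K and 1 atm; in this class one molecule passes through the saddle point, and barriers count from the reactant at its lowest located minimum. From electronic to Gibbs free energy a barrier adds three changes: zero-point energy, thermal enthalpy, and entropy times minus the temperature. In electronic energy 38.7 kcal/mol, in free energy 34.8 kcal/mol: this reaction's correction comes to -3.9 kcal/mol. The entropy term alone comes to -1.4 kcal/mol: a single molecule keeps its translation and nearly all its rotation on the way to the saddle point. Four in five of 233 counted reactions of the class show a correction from -4.8 kcal/mol to -3.7 kcal/mol, median -4.2 kcal/mol; here it lies inside that range. For a further reaction of the class: its electronic barrier less 4.2 kcal/mol, margin 0.6 kcal/mol: enough in at least four of five counted reactions. 38.7 kcal/mol less 4.2 kcal/mol leaves 34.5 kcal/mol; computed: 34.8 kcal/mol; the gap, 0.3 kcal/mol, lies inside the margin.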